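The forecaster could see the drawn structures, the bonds that change and the setting of the calculation; it could see no energy, no length and no bond order. The reactants are methanol, `O[CH3:2]`, and the cumulene `C=[C:1]=[N:6][CH:9]=[O:5]`. The product is one molecule, `C=[C:1](/[N:6]=[CH:9]\[OH:5])[CH2:2]O`. Read off the drawings, C2-H2 breaks, C2-C1 forms and O5-H2 forms. Around them C9-O5 drops to a single bond, C9-N6 rises to a double bond, and C1-N6 drops to a single bond. The reacting atoms C2, H2, O5, C9, N6 and C1 close a ring of six atoms at the transition state.

The forecaster mistook the carbon-hydrogen bond of methanol for an unactivated one, and it thought that the neighbouring hydroxyl oxygen, which in fact activates the bond, would weaken it only slightly. In the forecaster's view C1 should be made electrophilic by the formyl group on nitrogen, and it judged O5 a reasonable taker of the hydrogen. Even so, the forecaster expected this kind of insertion into a carbon-hydrogen bond to be costly. It thought the six-membered ring would help, but it expected a price for bending the cumulene at C1. On the geometry, the forecaster pictured H2 sitting roughly between C2 and O5, with the bond from C2 to H2 expected to be clearly stretched. The contact between C2 and C1 should, it argued, remain long. The forecaster concluded that a transition state of this look would count as central.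

The energies are electronic energies at B3LYP-D3/TZVP in the gas phase, each side as the set optimised it, each molecule on its own: the energies and the saddle point come from the RGD1 data set, which assigned the saddle point to this reaction with a trained classifier and reports no path followed from it at a DFT level. Ours are the bond orders (Wiberg, IAO basis) and the IAO charges, at B3LYP-D3(BJ)/def2-SVP on the set's geometries.

The geometry at the saddle point comes up before the energies. For the new carbon-carbon bond the optimised structure has C2-C1 measuring 2.13 Å at the transition state. The forecast of 2.30 Å for C2-C1 is 0.17 Å longer than the calculated value. The hydrogen is held on one side with C2-H2 measuring 1.35 Å. On that carbon-hydrogen distance, the forecast of 1.40 Å for C2-H2 is 0.05 Å longer than the calculated value and counts as a hit. On its other side the structure shows O5-H2 measuring 1.33 Å.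

The bond orders tell how much of each bond is there. The computed values include a bond order of 0.44 for C2-H2, and for the two new bonds the bond order of C2-C1 at the transition state, 0.37, and that of O5-H2, 0.35, are about the same. The three bonds of the nitrogen-containing backbone come out with a bond order of 1.44 for C9-O5 at the transition state, a bond order of 1.42 for C9-N6 and a bond order of 1.43 for C1-N6. As shares of the change between reactant and product: C2-C1 has made 38% of its change in bond order, O5-H2 has made 42% of its change in bond order, and C2-H2 has made 54% of its change in bond order. On average the three forming and breaking bonds stand at 45% of their change in bond order. The analysis also returns a synchronicity of 0.90 at the transition state. As to the look of the saddle point, the blind forecast that the transition state would be central holds: the transition state is central.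

Now the energies. The step as a whole has a reaction energy of -18.0 kcal/mol. For the way back the calculation finds a reverse barrier of 58.5 kcal/mol above the product. In the forward direction there is a 40.5 kcal/mol barrier above the separate reactants. Against this number, the blind forecast of 50.0 kcal/mol for the barrier lies 9.5 kcal/mol over the calculated value.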